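`FC(F)(F)[C:7]#[N+:5][N-:3]c1ccccc1.C[CH:9]=[O:8]`

Which bonds have to be made and broken here: is it C7-O8 and N3-C9 that have to form? Read the reaction as drawn: `FC(F)(F)[C:7]#[N+:5][N-:3]c1ccccc1.C[CH:9]=[O:8]>>C[C@@H:9]1[N:3](c2ccccc2)[N:5]=[C:7](C(F)(F)F)[O:8]1`. As drawn, from left to right, this step is a 1,3-dipolar cycloaddition of a nitrile imine to a carbonyl group.

Take the partners one at a time. The nitrile imine is a chain of three heavy atoms: C7, N5 and N3. C7 carries the trifluoromethyl group and is joined to N5 by a triple bond. N5 bears the formal positive charge, and N3 bears the formal negative charge and the phenyl ring. And the other molecule? It is acetaldehyde: C9 carries a methyl group and a hydrogen, and is joined to O8 by a double bond.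

What has to happen between them? You join the two ends of the chain to the two ends of the carbonyl group: C7 bonds to O8, and N3 bonds to C9. So yes, C7-O8 and N3-C9 form, and these are the two new bonds of the step. Nothing breaks outright. C7-N5 is a triple bond as drawn in the nitrile imine and a double bond in the product. O8-C9 drops to a single bond. At the saddle point the reacting atoms form a ring of five atoms.

What is new in the product? A five-membered ring holding O8, C7, N5, N3 and C9, with no formal charges left. C9 now bears its methyl group, its hydrogen, O8 and N3, and it is drawn as a stereocentre of one configuration.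

Electronic energies in the gas phase, barriers from the separated molecules; both levels on geometries from B3LYP-D3(BJ)/def2-SVP. This step's barrier is 3.5 kcal/mol at B3LYP-D3(BJ)/def2-SVP and 7.5 kcal/mol at B3LYP-D3(BJ)/def2-TZVP: it moves by +4.0 kcal/mol. Among the 44 steps of its class computed alike the median move is +3.1 kcal/mol; between +2.4 kcal/mol and +5.0 kcal/mol lie eight of ten: this step lies inside that span. For a next step of this class computed alike: add the class's median to the barrier at B3LYP-D3(BJ)/def2-SVP and allow for 1.9 kcal/mol: in eight of ten or more of these steps the sum lay that near the barrier at B3LYP-D3(BJ)/def2-TZVP. For this step too the sum came within the allowance: 6.6 kcal/mol, 0.9 kcal/mol from its barrier at B3LYP-D3(BJ)/def2-TZVP; taken as it is, the barrier at B3LYP-D3(BJ)/def2-SVP misses that at B3LYP-D3(BJ)/def2-TZVP by 4.0 kcal/mol; this step is one of the 44 steps counted.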